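`N#Cc1ccc(/[CH:9]=[CH:4]\[CH2:7][O:1][C:8]#[N:3])cc1`

Let us draw the ring of six atoms in which the bonds change: O1, C8, N3, C9, C4 and C7. Here is the whole step on the board: `N#Cc1ccc(/[CH:9]=[CH:4]\[CH2:7][O:1][C:8]#[N:3])cc1>>N#Cc1ccc([C@@H:9]([N:3]=[C:8]=[O:1])[CH:4]=[CH2:7])cc1`. As drawn, from left to right, this step is a [3,3]-sigmatropic rearrangement of an allylic cyanate or thiocyanate to an isocyanate or isothiocyanate. Reading the two sides, we see that N3-C9 forms and O1-C7 breaks. C8-O1 rises to a double bond, and so does C7-C4. C4-C9 drops to a single bond, and N3-C8 goes from a triple to a double bond.

We want to put a height on the saddle point between these two structures. But which height do we mean? Which kind of energy do we quote, and from where do we start the count?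

On this board, unless the sentence names something else, read every energy as electronic energy at ωB97M-V/def2-TZVP on geometries from B3LYP-D3(BJ)/def2-SVP in the gas phase and every barrier as measured from the reactant at its lowest located minimum. For the step before us, the calculation arrives at a barrier that comes to 19.8 kcal/mol above the reactant at its lowest located minimum, in electronic energy at ωB97M-V/def2-TZVP//B3LYP-D3(BJ)/def2-SVP in the gas phase.

Now we walk through the kinds of energy, one at a time. Zero-point energy is the next entry, and there we write a barrier that comes to 18.3 kcal/mol above the reactant at its lowest located minimum, in electronic energy with zero-point energy at ωB97M-V/def2-TZVP//B3LYP-D3(BJ)/def2-SVP in the gas phase. The enthalpy of activation is the heat taken up at constant pressure on going from the reactant to the transition state. For our molecule, the calculation has a barrier that comes to 18.1 kcal/mol above the reactant at its lowest located minimum, in enthalpy at ωB97M-V/def2-TZVP//B3LYP-D3(BJ)/def2-SVP in the gas phase. Free energy is next on the board, with a barrier that comes to 19.2 kcal/mol above the reactant at its lowest located minimum, in free energy (harmonic, 1 atm) at ωB97M-V/def2-TZVP//B3LYP-D3(BJ)/def2-SVP in the gas phase. What happens when we treat the low modes differently? The computed value becomes a barrier that comes to 18.8 kcal/mol above the reactant at its lowest located minimum, in free energy (low modes after Grimme, 1 atm) at ωB97M-V/def2-TZVP//B3LYP-D3(BJ)/def2-SVP in the gas phase.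

Then we take the other standard state. The harmonic treatment there gives a barrier that comes to 19.2 kcal/mol above the reactant at its lowest located minimum, in free energy (harmonic, 1 M) at ωB97M-V/def2-TZVP//B3LYP-D3(BJ)/def2-SVP in the gas phase. The treatment of the low modes there gives a barrier that comes to 18.8 kcal/mol above the reactant at its lowest located minimum, in free energy (low modes after Grimme, 1 M) at ωB97M-V/def2-TZVP//B3LYP-D3(BJ)/def2-SVP in the gas phase.

Which zero have we used so far? We have used the one that our convention names. The minimum at the reactant end of the path is a starting point of its own, and counted from it the calculation reaches a barrier that comes to 19.2 kcal/mol above the minimum at the reactant end of the path, in electronic energy at ωB97M-V/def2-TZVP//B3LYP-D3(BJ)/def2-SVP in the gas phase.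

Where does the step lead? We record a -25.7 kcal/mol reaction energy between the minima at the two ends of the path, in electronic energy at ωB97M-V/def2-TZVP//B3LYP-D3(BJ)/def2-SVP in the gas phase. We also note a -29.0 kcal/mol reaction energy between the minima at the two ends of the path, in electronic energy at B3LYP-D3(BJ)/def2-SVP in the gas phase.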